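`CCO[C:4]1=[C:1](Cl)[CH2:8][S:9](=O)(=O)[CH2:2]1`

Groups on the drawing: an ethoxy group on C4, a chlorine on C1, and S9 with its two oxygens, flanked by the methylene carbons C8 and C2: `CCO[C:4]1=[C:1](Cl)[CH2:8][S:9](=O)(=O)[CH2:2]1>>CCO[C:4]([C:1](Cl)=[CH2:8])=[CH2:2].O=[S:9]=O`. The step drawn here, read from left to right, is a cheletropic loss of sulfur dioxide from a 3-sulfolene to a diene.

Note to self on the reactant, `CCO[C:4]1=[C:1](Cl)[CH2:8][S:9](=O)(=O)[CH2:2]1`: it is a five-membered ring, and going round it the atoms run C4, C1, C8, S9, C2 and back to C4. The ring's one carbon-carbon double bond is C1-C4, and both of its carbons carry a substituent: the ethoxy group, through its oxygen, on C4 and the chlorine on C1. C8 is attached to C1 and C2 to C4, so the chlorine stands next to C8 and the ethoxy group next to C2. Each of these two methylene carbons bears two hydrogens and no other group. The two sides of S9 therefore differ: C8 lies on the chlorine side, C2 on the ethoxy side.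

What changes: C8-S9 breaks and C2-S9 breaks in the same step, and S9 leaves with both of its oxygens as `O=S=O`. C8-C1 rises to a double bond, C4-C2 rises to a double bond, and C1-C4 drops to a single bond. New in `CCO[C:4]([C:1](Cl)=[CH2:8])=[CH2:2]`: the ring is gone, C8 and C2 are terminal methylene ends, and the chlorine and the ethoxy group stand on the two inner carbons of an open chain.

Counted from the reactant at its lowest located minimum: electronic energies, gas phase, geometries from B3LYP-D3(BJ)/def2-SVP throughout. The barrier of this step: 17.9 kcal/mol at B3LYP-D3(BJ)/def2-SVP; 23.4 kcal/mol at B3LYP-D3(BJ)/def2-TZVP; the move, +5.5 kcal/mol. Over 477 steps of the class, computed alike, that change has a median of +5.2 kcal/mol; its middle eight tenths run from +3.7 kcal/mol to +6.3 kcal/mol: this step lies inside that span. For a next step of this class computed alike: add the class's median to the barrier at B3LYP-D3(BJ)/def2-SVP and allow for 1.5 kcal/mol: so near the sum came to the barrier at B3LYP-D3(BJ)/def2-TZVP in eight of ten or more of these steps. Tried on this step: 23.1 kcal/mol expected, 23.4 kcal/mol found at B3LYP-D3(BJ)/def2-TZVP: off by 0.3 kcal/mol, inside the allowance. With the geometries unchanged, a better level, ωB97M-V/def2-TZVP, gives this step a barrier of 32.3 kcal/mol.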